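The forecaster could see the structures and the list of bonds that change; it could see no number of the calculation. Partner A is `O[CH:6](O)[OH:9]`, which bears H9, C6, H6 and O9, and partner B is `C[C:4](=[O:2])O`, which bears O2 and C4. Partner A is a single carbon, C6, with three hydroxyl groups and one hydrogen, H6. H9 sits on O9, one of those three hydroxyl oxygens. Partner B has a methyl group, a hydroxyl group and the doubly bonded oxygen O2 on its carbon C4. H6 has to leave C6 and land on C4, and H9 has to leave O9 and land on O2. So H6-C4 and H9-O2 form; C6-H6 and O9-H9 break. C6-O9 rises to a double bond and C4-O2 drops to a single bond. The reacting atoms make a ring of six.

The forecaster reasoned that the hydroxyl group on C4 would feed its lone pair into the carbonyl carbon, and that this should raise the barrier. It thought the three oxygens on C6 would make H6 about as good a neutral hydride source as a saturated carbon can be, which should partly make up for that. The forecaster inferred a figure for the barrier from that balance. The forecaster pictured H6 roughly midway between C6 and C4, slightly closer to C6 because the breaking bond should be the weaker one. It expected C6-H6 to be stretched from a normal bond and H6-C4 to be a little longer. The proton should be similarly balanced, which would give a central transition state.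

How high is the climb? Barriers are counted from the separated molecules; unless something else is named they are given in electronic energy, in the gas phase, at ωB97M-V/def2-TZVP//B3LYP-D3(BJ)/def2-SVP. The calculation first gives a 25.8 kcal/mol barrier in electronic energy above the separated molecules at B3LYP-D3(BJ)/def2-SVP in the gas phase. Beside it stands a 35.8 kcal/mol barrier in electronic energy above the separated molecules at ωB97M-V/def2-TZVP//B3LYP-D3(BJ)/def2-SVP in the gas phase. The blind forecast of 36.0 kcal/mol for the barrier in electronic energy above the separated molecules at ωB97M-V/def2-TZVP//B3LYP-D3(BJ)/def2-SVP in the gas phase was 0.2 kcal/mol too high, which counts as a hit. For the whole exchange the calculation puts a -4.8 kcal/mol reaction energy in electronic energy between the separate, relaxed molecules of the two sides at ωB97M-V/def2-TZVP//B3LYP-D3(BJ)/def2-SVP in the gas phase.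

What does it take to reach the top? The electronic distortion energy of partner A at B3LYP-D3(BJ)/def2-SVP in the gas phase, 51.5 kcal/mol, is larger than that of partner B, 18.7 kcal/mol. Against that stands an electronic interaction energy of -44.3 kcal/mol between the two distorted partners at the transition state at B3LYP-D3(BJ)/def2-SVP in the gas phase.

Now the geometry, starting with H6. The saddle point carries a single imaginary frequency of 1486i cm-1. H6 sets out with a C6-H6 distance of 1.11 Å at the reactant end of the path. At the saddle point the optimised structure has a C6-H6 distance of 1.33 Å at the transition state. The forecast of 1.33 Å for C6-H6 was exactly right, which counts as a hit. On the receiving side the same structure has an H6-C4 distance of 1.38 Å. The forecast of 1.42 Å for H6-C4 was 0.04 Å too long, which counts as a hit. Once H6 has arrived, C4 holds it with an H6-C4 distance of 1.11 Å at the product end of the path. The other hydrogen, H9, opens with an O9-H9 distance of 0.99 Å at the reactant end of the path. At the saddle point it lies between O9 and O2, with an O9-H9 distance of 1.21 Å at the transition state and an H9-O2 distance of 1.18 Å. Its journey closes with an H9-O2 distance of 0.97 Å at the product end of the path.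

For the bonds themselves, charges are IAO charges and bond orders are Wiberg bond orders in the IAO basis, at B3LYP-D3(BJ)/def2-SVP. The bond order of H6-C4 at the transition state, 0.42, and that of H9-O2, 0.45, are about the same, and the bond order of O9-H9 at the transition state, 0.42, is smaller than that of C6-H6, 0.48. The two carbon-oxygen bonds show a bond order of 1.28 for C6-O9 at the transition state and a bond order of 1.27 for C4-O2. How far has the whole change come? The four forming and breaking bonds have made 47% of their change in bond order on average, with a synchronicity of 0.99 at the transition state. Along the path the bonds change in one stage. On the look of the saddle point as a whole: the blind forecast that the transition state would be central holds: the saddle point is central.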